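Look at the ring of five atoms in which the bonds change at each transition state here. Three of those atoms come from `[CH:4]#[N+:5][NH-:3]`: C4, N5 and N3, in a chain with C4 and N3 at the ends. The other two are the carbons of one carbon-carbon double bond in a second molecule, and you have to ask which double bond that is.

Here is that molecule, `CC(=O)[C:6]1=[CH:8]C(=O)C=CC1=O`. It is a six-membered ring with two ring carbonyl groups, two ring double bonds and an acetyl group. With the labels of path 1 and path 2, the double bond that reacts is C6-C8: C6 carries the acetyl group and C8 carries a hydrogen. With the labels of path 3 and path 4, the same molecule is written `CC(=O)C1=CC(=O)[CH:2]=[CH:1]C1=O`. The double bond that reacts is then C1-C2, and each of its carbons carries a hydrogen.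

Each end of the chain can go to either carbon of either double bond, so four paths open. Path 2 joins C4 to C8 and N3 to C6, giving `CC(=O)[C@@:6]12[NH:3][N:5]=[CH:4][C@@H:8]1C(=O)C=CC2=O`. Path 3 joins C4 to C2 and N3 to C1, giving `CC(=O)C1=CC(=O)[C@@H:2]2[CH:4]=[N:5][NH:3][C@@H:1]2C1=O`. Path 1 joins C4 to C6 and N3 to C8, giving `CC(=O)[C@:6]12[CH:4]=[N:5][NH:3][C@H:8]1C(=O)C=CC2=O`. Path 4 joins C4 to C1 and N3 to C2, giving `CC(=O)C1=CC(=O)[C@H]2NN=C[C@H]2C1=O`.

What do the four share? On each, two new bonds form, the ring bond under attack drops to a single bond, and the triple bond C4-N5 becomes a double bond as drawn. Each product has a new five-membered ring holding both nitrogens, fused to the six-membered ring. And where do they part? On path 1 and path 2 the acetyl group ends up on a ring-fusion carbon that has no hydrogen, and the other ring double bond stays. On path 3 and path 4 the double bond bearing the acetyl group stays. So you have three open questions. How high is each barrier? What sets the transition states apart? What do the products show?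

Take the transition states now, with one convention for them: by bond order is meant the Wiberg bond order in the IAO basis, at B3LYP-D3(BJ)/def2-SVP. How far has each new bond come? Begin where N3 meets the carbon with the acetyl group. C4-C8 stands at 25% of its change in bond order at the transition state of path 2, and N3-C6 stands at 13% of its change in bond order. Go over to the other double bond, with C4 meeting C2. C4-C2 stands at 26% of its change in bond order at the transition state of path 3, and N3-C1 stands at 21% of its change in bond order. Back on C6-C8, the chain now has the opposite pairing. C4-C6 stands at 20% of its change in bond order at the transition state of path 1, and N3-C8 stands at 28% of its change in bond order. The opposite pairing on C1-C2 remains. C4-C1 stands at 26% of its change in bond order at the transition state of path 4, and N3-C2 stands at 21% of its change in bond order.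

Now the energies. The level is ωB97M-V/def2-TZVP//B3LYP-D3(BJ)/def2-SVP in the gas phase and the energies are given in electronic energy, unless something else is named; a barrier is counted from the separated molecules. How high is each barrier, then? In the calculation the four stand in rising order of the barrier in electronic energy above the separated molecules at ωB97M-V/def2-TZVP//B3LYP-D3(BJ)/def2-SVP in the gas phase: path 2, -4.4 kcal/mol; path 1, -3.0 kcal/mol; path 4, -0.2 kcal/mol, and path 3, 0.1 kcal/mol, about the same. Take the two paths on C6-C8 as a pair: path 2 is favoured over path 1, of the paths computed. What gap does that pair show? The barrier in electronic energy above the separated molecules at ωB97M-V/def2-TZVP//B3LYP-D3(BJ)/def2-SVP in the gas phase of path 1 lies 1.4 kcal/mol above that of path 2. Set path 2 beside the paths on C1-C2 as well. The barrier in electronic energy above the separated molecules at ωB97M-V/def2-TZVP//B3LYP-D3(BJ)/def2-SVP in the gas phase of path 2 lies 4.5 kcal/mol below that of path 3. The barrier in electronic energy above the separated molecules at ωB97M-V/def2-TZVP//B3LYP-D3(BJ)/def2-SVP in the gas phase of path 2 lies 4.2 kcal/mol below that of path 4.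

What sets the transition states apart? Ask how evenly each one forms its two new bonds: in rising order of the synchronicity at the transition state: path 2, 0.67; path 1, 0.83; path 4, 0.89, and path 3, 0.90, about the same. And where do they stand along the way from the separated molecules to the products? The transition state is early in all four paths.

Now go on to the products. The calculation places them in rising order of the reaction energy in electronic energy between the separate, relaxed molecules of the two sides at ωB97M-V/def2-TZVP//B3LYP-D3(BJ)/def2-SVP in the gas phase: path 2, -66.7 kcal/mol; path 1, -65.4 kcal/mol; path 3, -64.3 kcal/mol, and path 4, -63.6 kcal/mol, about the same. Does the reaction energy go along with the barrier here?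

Among the four paths, in every pair that differs in both, the lower barrier in electronic energy above the separated molecules at ωB97M-V/def2-TZVP//B3LYP-D3(BJ)/def2-SVP in the gas phase goes with the lower reaction energy between the separate, relaxed molecules of the two sides.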